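`COc1ccc([C@@H:3]2[CH:2]=[C:7](C(F)(F)F)[O:1]2)cc1>>COc1ccc(/[CH:3]=[CH:2]/[C:7](C(F)(F)F)=[O:1])cc1`

`FC(F)(F)[C:7]1=[CH:2][C@@H:3](C2CC2)[O:1]1>>FC(F)(F)[C:7](/[CH:2]=[CH:3]/C1CC1)=[O:1]`

One class holds both reactions shown: taken from left to right as drawn, either one is a four-electron ring opening of a 2H-oxete.

One group on C3 is all that separates the two structures: the 4-methoxyphenyl member has a 4-methoxyphenyl group there, the cyclopropyl member a cyclopropyl group. On the left-hand side of each reaction stands one molecule, a four-membered ring of one oxygen and three carbons with one double bond in it. On the right-hand side stands one molecule again, an open chain holding a ketone with a carbon-carbon double bond next to it. The bond changes are the same in both members. O1-C3 breaks, and the ring is gone. O1-C7 rises to a double bond, the one of the ketone. C2-C3 rises to a double bond. C7-C2 drops to a single bond. The changed group stands directly on C3, an atom whose bonds change, on both sides of each reaction: on the left, C3 is a ring carbon bonded to O1 and C2; on the right, it is one end of the C2-C3 double bond. The atom of the group bonded to C3 is a benzene-ring carbon in the 4-methoxyphenyl member and a three-membered-ring carbon in the cyclopropyl member. The methoxy oxygen of the 4-methoxyphenyl member stands para to that benzene-ring carbon.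

Either member's reaction energy is a difference between the reactant and the product, each at its lowest located minimum: right-hand side less left-hand side; lower means further towards the negative; at 1.0 kcal/mol or less apart, two reaction energies are too close to call; the same structures, optimised at B3LYP-D3(BJ)/def2-SVP, are used for both kinds of energy, and the harmonic frequencies come from that level; the level B3LYP-D3(BJ)/def2-SVP and the gas phase are common to the four reaction energies; in the free energies the temperature is 298.15 K and each molecule is an ideal gas at 1 atm. In electronic energy the 4-methoxyphenyl member shows a reaction energy of -34.6 kcal/mol, the cyclopropyl member one of -30.8 kcal/mol: a difference of 3.8 kcal/mol, and the 4-methoxyphenyl member lies lower. Taken in free energy, the reaction energy is -35.1 kcal/mol in the 4-methoxyphenyl member's case and -32.3 kcal/mol in the cyclopropyl member's; the difference comes to 2.8 kcal/mol, and the lower value belongs to the 4-methoxyphenyl member. The cyclopropyl member's reaction energy less the 4-methoxyphenyl member's equals the energy of an exchange on paper, in which the cyclopropyl member's reaction runs forwards and the 4-methoxyphenyl member's backwards. From electronic energy to free energy, -0.5 kcal/mol is the shift of the 4-methoxyphenyl member's reaction energy and -1.5 kcal/mol that of the cyclopropyl member's; the difference between the two changes by 1.0 kcal/mol, from +3.8 kcal/mol to +2.8 kcal/mol. The count for this class covers 368 pairs built from 264 reactions: the median shift of a reaction energy is 1.4 kcal/mol in size, the median change of a difference 0.4 kcal/mol; eight in ten differences change by 0.7 kcal/mol or less; of 303 pairs with a lower member in electronic energy, that member is still the lower in free energy in 290, the other one in none, and the call is too close in 13; this pair is part of that count. Looking ahead to the next pair of this class, no correction is applied: the difference in electronic energy is taken over in free energy, and eight times out of ten that misses by 0.7 kcal/mol or less; in 290 of the 303 ranked pairs the lower member stays the same; for a single reaction energy the median shift is 1.4 kcal/mol, two times the difference's 0.4 kcal/mol or more; the counts compare one setting with the other and give no verdict on the harmonic treatment. Carried over unchanged, this pair's difference would be off by 1.0 kcal/mol, outside the 0.7 kcal/mol allowed; the 4-methoxyphenyl member stays the lower member, in electronic energy and in free energy.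

How often such an estimate holds was counted on some computed cases of the class; for further cases it may hold less often.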